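`O=[S@:5](c1ccc(C(F)(F)F)cc1)[O:6][CH2:8][CH:7]=[CH2:2]`

Let us start at the board with what the drawing gives us. S5 carries three groups: a doubly bonded oxygen, an aryl ring with a trifluoromethyl group para to the sulfur, and O6 through a single bond. O6 is joined to C8, a methylene carbon. C8 is joined to C7, and C7 is double-bonded to C2, the terminal methylene carbon. So on the left an allyl group hangs on the sulfur through oxygen.

Here is the step as drawn: `O=[S@:5](c1ccc(C(F)(F)F)cc1)[O:6][CH2:8][CH:7]=[CH2:2]>>O=[S@@:5](c1ccc(C(F)(F)F)cc1)([CH2:2][CH:7]=[CH2:8])=[O:6]`

The step drawn here, read from left to right, is a [2,3] rearrangement of an allyl sulfinate to an allyl sulfone.

Let us read off what has to change. On the right, S5 holds C2 directly, and the allyl group is attached through the carbon at the opposite end from C8. C2-S5 forms and C8-O6 breaks. C2-C7 drops to a single bond, C7-C8 rises to a double bond, and O6-S5 rises to a double bond. The atoms S5, O6, C8, C7 and C2 are the reacting atoms, and at the transition state they form a ring of five atoms.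

We need two conventions for the numbers to come. The bond orders are of Wiberg's kind, in the IAO basis. The level is B3LYP-D3(BJ)/def2-SVP in the gas phase and the energies are given in electronic energy, unless something else is named; a barrier is counted from the minimum at the reactant end of the path.

We take the two drawn bonds, C2-S5 and C8-O6, and keep our eyes on them along the path. 2% into the stretch of the path in which the bonds change, the electronic energy at B3LYP-D3(BJ)/def2-SVP in the gas phase stands at 17.9 kcal/mol above the minimum at the reactant end of the path; C2-S5 is 2.70 Å long (bond order 0.04), C8-O6 is 1.54 Å long (0.86).

Where does the transition state lie? The transition state comes at 37% of the stretch of the path in which the bonds change.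

How high does the path stand there? The climb to it comes to a 33.4 kcal/mol barrier in electronic energy above the minimum at the reactant end of the path at B3LYP-D3(BJ)/def2-SVP in the gas phase. Beside it we set a 34.7 kcal/mol barrier in electronic energy above the minimum at the reactant end of the path at ωB97M-V/def2-TZVP//B3LYP-D3(BJ)/def2-SVP in the gas phase.

How far have the two bonds come at that saddle point? The two forming and breaking bonds have made 46% of their change in bond order at the transition state, on average: by that measure (under 40% early, over 60% late) it is central; where it lies on the way, in per cent of the stretch, is another measure.

Do C8-O6 and C2-S5 change together or one after the other? Along the path C2-S5 lags behind C8-O6. On the scale of the stretch, C8-O6 is half changed at 30% of the stretch of the path in which the bonds change, and C2-S5 is half changed at 55% of that stretch. The path runs in one stage.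

We turn again to C2-S5 and C8-O6. 75% into the stretch of the path in which the bonds change, the electronic energy at B3LYP-D3(BJ)/def2-SVP in the gas phase stands at 23.5 kcal/mol above the minimum at the reactant end of the path; C2-S5 is 2.19 Å long (bond order 0.52), C8-O6 is 2.47 Å long (0.08). At 75% of that stretch the path is not yet at its end: the energy there lies 21.5 kcal/mol above the minimum at the product end of the path. The calculation gives a reaction energy of 2.0 kcal/mol in electronic energy between the minima at the two ends of the path at B3LYP-D3(BJ)/def2-SVP in the gas phase. The def2-SVP basis is too small for the bonds of oxidised sulfur. On the same geometries the more reliable ωB97M-V/def2-TZVP gives this step a reaction energy of -11.8 kcal/mol. In electronic energy the step is therefore downhill, not uphill.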